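Notes on `[CH:7]#[N+:5][O-:8].COC(=O)[C:9]#[N:1]>>COC(=O)[c:9]1[o:8][n:5][cH:7][n:1]1`, groups at the reacting atoms to begin with: the ester group sits on C9, a hydrogen sits on C7, and N1 and O8 are terminal atoms. As drawn, from left to right, this step is a 1,3-dipolar cycloaddition of a nitrile oxide to a nitrile.

Take the nitrile oxide `[CH:7]#[N+:5][O-:8]`. It is three heavy atoms in a row, C7, N5 and O8, with the hydrogen on C7 as its one substituent. C7 is joined to N5 by a triple bond, and N5 is joined to O8 by a single bond. N5 carries the formal positive charge and O8 the formal negative charge. The two ends of this molecule are C7 and O8.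

The other molecule, `COC(=O)[C:9]#[N:1]`, is methyl cyanoformate: a cyano group, C9 triple-bonded to N1, attached directly to the carbonyl carbon of a methyl ester. The carbonyl oxygen and the methoxy group stand on that carbonyl carbon, and none of these ester atoms carries a label. The two ends of the nitrile are C9 and N1.

Two bonds form between the molecules. C7 joins N1 in the new bond C7-N1, and O8 joins C9 in the new bond O8-C9. The carbon with the hydrogen meets the nitrogen, and the oxygen meets the carbon with the ester group. At the saddle point the reacting atoms form a ring of five atoms.

The product `COC(=O)[c:9]1[n:1][cH:7][n:5][o:8]1` has a new five-membered ring with one oxygen, two nitrogens and two carbons. C7-N5 and N1-C9, triple bonds on the left, are each a double bond in a drawing of this ring with localised bonds. The formal charges are gone, C7 still bears its hydrogen, and C9 bears the ester group.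

Counted from the separated molecules: electronic energies, gas phase, geometries from B3LYP-D3(BJ)/def2-SVP throughout. At B3LYP/def2-SVP this step's barrier is 14.2 kcal/mol, at B3LYP-D3(BJ)/def2-SVP 10.4 kcal/mol: a move by -3.8 kcal/mol. The class's own record, 32 steps computed alike: a median move of -5.1 kcal/mol, eight of ten from -5.7 kcal/mol to -4.3 kcal/mol: this step lies over the upper end of that span. What to allow for on a next step of this class computed alike: 0.8 kcal/mol around the barrier at B3LYP/def2-SVP with the class's median added, as in eight of ten or more of these steps. This step's own sum, 9.1 kcal/mol, misses its barrier at B3LYP-D3(BJ)/def2-SVP by 1.3 kcal/mol: more than the allowance; taken as it is, the barrier at B3LYP/def2-SVP misses that at B3LYP-D3(BJ)/def2-SVP by 3.8 kcal/mol; this step is one of the 32 steps counted.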